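Let us put the two structures side by side, `C[C:7](=[C:1](N)N)[C@H:9](C)[OH:6]` on the left and `C/[CH:9]=[C:7](\C)[C:1](N)(N)[OH:6]` on the right, and begin where the forecaster began. The forecaster pictured a hydroxyl group that would wander from one end of a three-carbon unit to the other. As drawn, C9-O6 breaks and C1-O6 forms. The double bond between C1 and C7 on the left stands between C7 and C9 on the right. O6, C1, C7 and C9 are the reacting atoms, and they close a ring of four at the saddle point.

What did the forecaster make of the substituents? C1 bears two amino groups. The forecaster reasoned that positive charge would build up in the three-carbon unit as the oxygen leaves C9. It thought that the two nitrogen lone pairs could take up that charge, and that the oxygen would travel as something like a hydroxide. The forecaster argued that this should make the climb easier than in a plain hydrocarbon shift. It also thought that the four-membered bridge and the missing solvent would keep the price up. From these two pulls the forecaster guessed a barrier that one could still cross.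

On the position of the saddle point, the forecaster judged that the two sides should come out about even in energy. It reasoned that the amino groups joined to the double bond on the left would be traded for a carbon with three heteroatoms and a trisubstituted alkene on the right. The forecaster concluded that the transition state should therefore be central.

On the two lengths, the forecaster thought that the departure from C9 would be helped by the amino groups. It reasoned that the new bond would have to be made to a carbon already busy with two nitrogens. The breaking bond was expected to be the longer of the two at the saddle point.

Now we turn to the optimised geometry, and we take the forming bond to start with. At the saddle point we find a C1-O6 distance of 2.36 Å at the transition state, on its way to a C1-O6 distance of 1.44 Å at the product end of the path. For this contact, the blind forecast of 2.05 Å for C1-O6 at the transition state is 0.31 Å shorter than the calculated value.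

The other bond to oxygen begins with a C9-O6 distance of 1.45 Å at the reactant end of the path, and the calculation stretches it to a C9-O6 distance of 2.26 Å at the transition state. The forecast of 2.20 Å for C9-O6 is 0.06 Å shorter than the calculated value and counts as a hit. The guess that the breaking bond would be the longer of the two does not hold, however: the forming bond is the longer at the saddle point.

How far have the bonds come in electronic terms? A word on conventions: charges are IAO charges and bond orders are Wiberg bond orders in the IAO basis. By that measure C9-O6 has covered 71% of the way to its product bond order at the transition state, while C1-O6 has covered 20% of the way to its product bond order. Meanwhile the carbon frame shows C1-C7 with a bond order of 1.20 and C9-C7 with a bond order of 1.54. We also note that on average the two forming and breaking bonds stand at 45% of their change in bond order. As to where the saddle point lies along the path, the blind forecast that the transition state would be central holds: the transition state is central.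

That leaves the height of the climb, and we need a convention for it as well: energies are given in electronic energy at B3LYP-D3(BJ)/def2-SVP in the gas phase, unless something else is named, and a barrier is counted from the minimum at the reactant end of the path. The two ends of the path are separated by a reaction energy of 1.1 kcal/mol in electronic energy between the minima at the two ends of the path at B3LYP-D3(BJ)/def2-SVP in the gas phase. Between them the computed profile has a barrier of 52.0 kcal/mol in electronic energy above the minimum at the reactant end of the path at B3LYP-D3(BJ)/def2-SVP in the gas phase. Against that number, the blind forecast of 30.0 kcal/mol for the barrier in electronic energy above the minimum at the reactant end of the path at B3LYP-D3(BJ)/def2-SVP in the gas phase lies 22.0 kcal/mol under the calculated value.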